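The ring of atoms in which the bonds change belongs to this step: `C/[C:5](c1ccc([N+](=O)[O-])cc1)=[S+:9]\[O-:2].CC(=O)[C:3]#[CH:8]>>CC(=O)[C:3]1=[CH:8][C@@:5](C)(c2ccc([N+](=O)[O-])cc2)[S:9][O:2]1`. At the saddle point the reacting atoms form a ring of five: C5, S9, O2, C3 and C8. As drawn, from left to right, this step is a 1,3-dipolar cycloaddition of a sulfine (a thiocarbonyl oxide) to an alkyne.

On the left, C5 carries a methyl group and a phenyl ring with a nitro group, and it is doubly bonded to S9. S9 carries O2, with a formal positive charge on S9 and a formal negative charge on O2. In the other molecule C3 carries the acetyl group and is triply bonded to C8, which carries a hydrogen. On the right, C5-C8 and O2-C3 are new bonds. C5-S9 drops to a single bond, and C8-C3 is drawn as a double bond.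

The saddle point and the minima on both sides were optimised at B3LYP-D3(BJ)/def2-SVP, and every other level here is a single point on those geometries. How high is the barrier at each level? What reaction energy does each level give? How far does each barrier lie from the one at the level of the geometries?

What follows is electronic energy at B3LYP-D3(BJ)/def2-SVP in the gas phase wherever nothing else is named, with each barrier counted from the separated molecules. The series opens with the level of the geometries, where the step has a barrier of 8.8 kcal/mol in electronic energy above the separated molecules at B3LYP-D3(BJ)/def2-SVP in the gas phase. Changing the basis set alone, the calculation arrives at a barrier of 16.3 kcal/mol in electronic energy above the separated molecules at B3LYP-D3(BJ)/def2-TZVP//B3LYP-D3(BJ)/def2-SVP in the gas phase. A single point that keeps the basis set of the geometries and exchanges the functional yields a barrier of 8.0 kcal/mol in electronic energy above the separated molecules at PBE0-D3(BJ)/def2-SVP//B3LYP-D3(BJ)/def2-SVP in the gas phase. That functional with the basis set of the second level yields a barrier of 14.9 kcal/mol in electronic energy above the separated molecules at PBE0-D3(BJ)/def2-TZVP//B3LYP-D3(BJ)/def2-SVP in the gas phase. A third functional, again with that basis set, brings a barrier of 18.4 kcal/mol in electronic energy above the separated molecules at ωB97M-V/def2-TZVP//B3LYP-D3(BJ)/def2-SVP in the gas phase.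

Now the reaction energies, in the same order of levels. For the sulfine and the alkyne on one side and the product on the other, the series opens with a reaction energy of -61.4 kcal/mol in electronic energy between the separate, relaxed molecules of the two sides at B3LYP-D3(BJ)/def2-SVP in the gas phase. Next comes a reaction energy of -43.1 kcal/mol in electronic energy between the separate, relaxed molecules of the two sides at B3LYP-D3(BJ)/def2-TZVP//B3LYP-D3(BJ)/def2-SVP in the gas phase. The third entry is a reaction energy of -68.8 kcal/mol in electronic energy between the separate, relaxed molecules of the two sides at PBE0-D3(BJ)/def2-SVP//B3LYP-D3(BJ)/def2-SVP in the gas phase. The fourth is a reaction energy of -51.8 kcal/mol in electronic energy between the separate, relaxed molecules of the two sides at PBE0-D3(BJ)/def2-TZVP//B3LYP-D3(BJ)/def2-SVP in the gas phase. The series closes with a reaction energy of -51.7 kcal/mol in electronic energy between the separate, relaxed molecules of the two sides at ωB97M-V/def2-TZVP//B3LYP-D3(BJ)/def2-SVP in the gas phase.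

Each barrier can now be set beside the one at the level of the geometries, again in the same order. For the basis set alone, in electronic energy in the gas phase, the change from B3LYP-D3(BJ)/def2-SVP to B3LYP-D3(BJ)/def2-TZVP//B3LYP-D3(BJ)/def2-SVP raises the barrier, counted from the separated molecules, by 7.5 kcal/mol. For the functional alone, in electronic energy in the gas phase, the change from B3LYP-D3(BJ)/def2-SVP to PBE0-D3(BJ)/def2-SVP//B3LYP-D3(BJ)/def2-SVP moves the barrier, counted from the separated molecules, by 0.8 kcal/mol, which counts as about the same. With both exchanged, in electronic energy in the gas phase, the change from B3LYP-D3(BJ)/def2-SVP to PBE0-D3(BJ)/def2-TZVP//B3LYP-D3(BJ)/def2-SVP raises the barrier, counted from the separated molecules, by 6.1 kcal/mol. For the third functional, in electronic energy in the gas phase, the change from B3LYP-D3(BJ)/def2-SVP to ωB97M-V/def2-TZVP//B3LYP-D3(BJ)/def2-SVP raises the barrier, counted from the separated molecules, by 9.6 kcal/mol.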